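The phenyl member: `c1ccc([C:9]#[N+:1][CH2-:7])cc1.C=[C:3]=[CH2:5]>>C=[C:3]1[C:9](c2ccccc2)=[N:1][CH2:7][CH2:5]1`. The methyl member: `C[C:9]#[N+:1][CH2-:7].C=[C:3]=[CH2:5]>>C=[C:3]1[C:9](C)=[N:1][CH2:7][CH2:5]1`. The two reactions shown share their class: either one, taken from left to right as drawn, is a 1,3-dipolar cycloaddition of a nitrile ylide to an alkene.

The single change between the two structures is one group: a phenyl group in the phenyl member, a methyl group in the methyl member. The left-hand side of each member holds two molecules. One is the nitrile ylide, in which C9 is triply bonded to N1, N1 bears a positive formal charge, and C7, the methylene carbon on N1, bears a negative one. The other is allene, whose central carbon C3 is doubly bonded to C5 and to a second methylene carbon. The right-hand side holds one neutral molecule with a five-membered ring, running C3, C9, N1, C7, C5. The bonds C9-C3 and C7-C5 are new, and they join the two molecules of the left-hand side. C3-C5 drops to a single bond. The triple bond between carbon and nitrogen is gone, and a carbon-nitrogen double bond stands in the ring in its place. On both sides of both members the changed group sits directly on C9, one of the atoms whose bonds change.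

The level B3LYP-D3(BJ)/def2-SVP and electronic energy are common to the four reaction energies; the four numbers rest on the structures optimised in the gas phase; both reaction energies are defined alike: the difference between the separate, relaxed molecules of the two sides, with the left-hand side subtracted; two reaction energies within 1.0 kcal/mol of each other are too close to call; otherwise the more negative one is named as the lower. The phenyl member has a reaction energy of -83.5 kcal/mol in the gas phase, the methyl member one of -85.8 kcal/mol: a difference of 2.3 kcal/mol, and the methyl member lies lower. Taken in a conductor-like polarizable continuum model of toluene, the reaction energy is -83.2 kcal/mol in the phenyl member's case and -85.5 kcal/mol in the methyl member's: the methyl member is lower in reaction energy by 2.3 kcal/mol. The methyl member's reaction energy less the phenyl member's equals the energy of an exchange on paper, in which the methyl member's reaction runs forwards and the phenyl member's backwards. As the medium changes, the phenyl member's reaction energy shifts by +0.3 kcal/mol, the methyl member's by +0.3 kcal/mol; the difference is -2.3 kcal/mol both times: unchanged to the tenth. The count for this class covers 328 pairs built from 315 reactions: the median sizes are 0.3 kcal/mol for the shift of a reaction energy and 0.2 kcal/mol for the change of a difference; in eight pairs out of ten the change stays at 0.3 kcal/mol or less; ranking is possible in the gas phase for 225 pairs: in the conductor-like model of toluene the ranking comes out the same in 220, opposite in none, too close to call in 5; this pair was itself counted for the class. For one more pair from the class, estimate the difference in the conductor-like model of toluene by the one in the gas phase; eight times out of ten the two lie within 0.3 kcal/mol; in 220 of the 225 ranked pairs the lower member stays the same; one reaction energy alone shifts by 0.3 kcal/mol in the median, more than the 0.2 kcal/mol of a difference but short of double; whether the continuum model is right in itself, these counts do not say. The rule holds exactly here: the difference is the same to the tenth at both settings; the ranking is the same both times: the methyl member lies lower in the gas phase and in the conductor-like model of toluene.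

How often such an estimate holds was counted on some computed cases of the class; for further cases it may hold less often.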